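Look at `[CH:7]#[N+:5][NH-:4].CC(C)([N+](=O)[O-])[CH:8]=[O:1]>>CC(C)([N+](=O)[O-])[C@H:8]1[NH:4][N:5]=[CH:7][O:1]1` and start with what sits at the reacting atoms. C7 carries one hydrogen, N4 carries one hydrogen and a negative formal charge, and N5, between them in the chain, carries a positive formal charge. C8 carries one hydrogen and a double bond to O1, and its neighbouring carbon holds two methyl groups and a nitro group. The step drawn here, read from left to right, is a 1,3-dipolar cycloaddition of a nitrile imine to a carbonyl group.

What are the two molecules? You have `[CH:7]#[N+:5][NH-:4]`, a chain of three heavy atoms with a triple bond C7-N5 and a single bond N5-N4, and you have `CC(C)([CH:8]=[O:1])[N+](=O)[O-]`, an aldehyde with C8 as its carbonyl carbon. What do you get on the product side? You get one molecule, `CC(C)([C@H:8]1[NH:4][N:5]=[CH:7][O:1]1)[N+](=O)[O-]`. Which bonds are new there? C7-O1 forms and N4-C8 forms, and these two bonds close a five-membered ring that runs O1, C7, N5, N4, C8 and back to O1. What has gone? O1-C8 drops to a single bond, and C7-N5 is drawn as a double bond in place of the triple bond. The formal charges on N4 and N5 are gone too. C8 is now a stereocentre, bonded to O1, N4, a hydrogen and the carbon with the nitro group, and it is drawn with one configuration.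

A reaction energy is the difference between the separate, relaxed molecules of the two sides; the two levels differ in how the energy is computed, not in the structures: the geometries are those of B3LYP-D3(BJ)/def2-SVP; all energies are electronic energies in the gas phase. This step's reaction energy is -57.8 kcal/mol at M06-2X/def2-TZVP and -58.8 kcal/mol at ωB97M-V/def2-TZVP, a shift of -1.0 kcal/mol. Over 67 counted steps of this class, the shift has its median at -2.0 kcal/mol; -2.9 kcal/mol to -1.3 kcal/mol holds eight of ten; among those counted, this step lies over that span. As to a further step of the class, the class's rule gives that step's reaction energy at ωB97M-V/def2-TZVP as the one at M06-2X/def2-TZVP less 2.0 kcal/mol, give or take 0.9 kcal/mol, as far as that span reaches from the median; the margin is on the shift between the two levels alone, not on how accurate either level is. Applied to this step, the rule turns -57.8 kcal/mol into -59.8 kcal/mol (less 2.0 kcal/mol); the value computed at ωB97M-V/def2-TZVP is -58.8 kcal/mol; the two values lie 1.0 kcal/mol apart, outside the margin.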